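`CO[CH2:2][C@H:4](C#N)[O:8][C:1](SC)=[S:7]>>CO/[CH:2]=[CH:4]/C#N.CS[C:1](=[O:8])[SH:7]`

`CS[C:1](=[S:7])[O:8][C@@H:4](C#N)[CH2:2]C(F)(F)F>>CS[C:1]([SH:7])=[O:8].N#C/[CH:4]=[CH:2]/C(F)(F)F`

The pair shown is made of two reactions of a single class: each time, from left to right as drawn, a Chugaev elimination.

The methoxy member and the trifluoromethyl member share one reacting core. On the left-hand side of each stands a single molecule in which C1 carries a methylthio group, a double bond to S7 and a single bond to O8; O8 is bonded to C4, which bears the cyano group; C2 is bonded to C4 and holds H2. On the right-hand side of each stand two molecules. One, identical in both members, contains C1, S7, O8 and H2 with the methylthio group. The other is an alkene built on C2 and C4, with the cyano group on C4. Between the two sides, H2-S7 forms, H2-C2 breaks and C4-O8 breaks; C2-C4 rises to a double bond, O8-C1 rises to a double bond, and C1-S7 drops to a single bond. The one group changed is the substituent on C2: a methoxy group, bonded through its oxygen, in the methoxy member, and a trifluoromethyl group, bonded through its carbon, in the trifluoromethyl member. On each side it sits directly on C2, an atom whose bonds change, and next to C4; on the right-hand side it belongs to the alkene.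

Reactants and products keep the structures optimised at B3LYP-D3(BJ)/def2-SVP, at whichever level their energy is computed; reaction energies are ranked with their signs, the more negative being the lower, and not ranked at 1.0 kcal/mol or less apart; either member's reaction energy is a difference between the separate, relaxed molecules of the two sides: right-hand side less left-hand side; only the level changes; the reaction energies stay electronic and in the gas phase.

At B3LYP/def2-SVP the methoxy member shows a reaction energy of -7.4 kcal/mol, the trifluoromethyl member one of 4.6 kcal/mol; the methoxy member's reaction energy is the lower of the two, by 12.0 kcal/mol.

For the reaction energy at B3LYP-D3(BJ)/def2-SVP the calculation returns -1.1 kcal/mol for the methoxy member and 11.6 kcal/mol for the trifluoromethyl member: a difference of 12.7 kcal/mol, and the methoxy member lies lower.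

Run the trifluoromethyl member's reaction forwards and the methoxy member's backwards, on paper: the energy of that exchange is the trifluoromethyl member's reaction energy less the methoxy member's.

Between B3LYP/def2-SVP and B3LYP-D3(BJ)/def2-SVP the shifts in reaction energy are +6.3 kcal/mol for the methoxy member, +7.0 kcal/mol for the trifluoromethyl member: the difference goes from +12.0 kcal/mol to +12.7 kcal/mol, a change of 0.7 kcal/mol.

For 124 counted pairs from 141 reactions of the class, by size, reaction energies shift by 7.5 kcal/mol in the median and differences change by 1.0 kcal/mol; eight in ten differences change by no more than 2.0 kcal/mol; a lower member can be named at B3LYP/def2-SVP in 94 pairs: at B3LYP-D3(BJ)/def2-SVP the same member is lower in 78, the other in 3, and the call is too close in 13; the pairs counted for the class include this pair.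

In the case of one more pair from this class, take the difference at B3LYP-D3(BJ)/def2-SVP to be its value at B3LYP/def2-SVP: within 2.0 kcal/mol of that value eight times out of ten; the lower member stays the lower in 78 of 94 pairs that can be ranked; for a single reaction energy the median shift is 7.5 kcal/mol: at least twice a difference's 1.0 kcal/mol; the accuracy of either level is not what these counts test.

The rule, applied to this pair, misses by 0.7 kcal/mol, within the 2.0 kcal/mol allowed; at B3LYP/def2-SVP as at B3LYP-D3(BJ)/def2-SVP, the lower reaction energy belongs to the methoxy member.

How often such an estimate holds was counted on some computed cases of the class; for further cases it may hold less often.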